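Which bonds have to be made and broken in `CO[B:1](OC)[CH2:9]/[CH:2]=[CH:7]\C.FC[CH:3]=[O:6]>>CO[B:1](OC)[O:6][C@@H:3](CF)[C@H:7](C)[CH:2]=[CH2:9]`, and what does each side of this step hold?

C7-C3 and B1-O6 have to be made, and C9-B1 has to be broken. As drawn, from left to right, this step is an allylboration of an aldehyde.

Two molecules stand on the left. One is a boron compound: B1 carries two methoxy groups and the methylene carbon C9, and C9 is joined to C2, one end of the double bond between C2 and C7. C7 bears a methyl group, drawn cis to C9 across that double bond. The other molecule is fluoroacetaldehyde: its carbonyl carbon C3 carries one hydrogen and a fluoromethyl group, and O6 is its carbonyl oxygen.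

One molecule stands on the right, a borate ester in which B1 carries three oxygen atoms, those of the two methoxy groups and O6. C3 bears O6, the fluoromethyl group, a hydrogen and C7. C7 bears C3, the methyl group, a hydrogen and C2. O6-C3 drops to a single bond, C7-C2 drops to a single bond, and C2-C9 rises to a double bond, which makes C9 the methylene end of a terminal vinyl group. C3 and C7 are both drawn as stereocentres, each with a defined configuration.

All energies are electronic energies in the gas phase; each reaction energy is taken between the separate, relaxed molecules of the two sides; both levels are run on one set of geometries, from B3LYP-D3(BJ)/def2-SVP. This step's reaction energy is -49.2 kcal/mol at M06-2X/def2-TZVP and -46.6 kcal/mol at ωB97M-V/def2-TZVP, a shift of +2.6 kcal/mol. For this class (98 counted steps), the shift has a median of +2.6 kcal/mol, eight of ten from +2.1 kcal/mol to +3.1 kcal/mol; this step, one of those counted, lies inside that span. For a further step in this class, the estimate of the reaction energy at ωB97M-V/def2-TZVP is the value at M06-2X/def2-TZVP plus 2.6 kcal/mol, with a margin of 0.5 kcal/mol (how far that span reaches from its median); what the margin covers is the shift's spread among the counted steps, not the error of either level. Worked on this step, -49.2 kcal/mol plus 2.6 kcal/mol makes -46.6 kcal/mol: the value at ωB97M-V/def2-TZVP, to the tenth.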